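What changes, atom by atom, when this ketene and this cyclic alkene join?

Look at the groups on the reacting atoms. The ketene `CC[CH:4]=[C:8]=O` carries an ethyl group and a hydrogen on C4, and C8 beside it is the carbonyl carbon, with a double bond to its oxygen. The alkene `C1C[CH:1]=[CH:9]O1` is a five-membered cyclic ether. Its ring oxygen sits directly on C9, while C1 carries a ring methylene group and a hydrogen. The product side is `CC[C@H:4]1[C:8](=O)[C@@H:1]2CCO[C@H:9]12`. As drawn, from left to right, this step is a [2+2] cycloaddition of a ketene with an alkene to a cyclobutanone.

Now the bonds, read from the two sides. Two bonds form. C4-C9 forms between the ethyl-bearing carbon of the ketene and the alkene carbon that carries the ring oxygen. C8-C1 forms between the carbonyl carbon and the alkene carbon that carries the methylene group. C4-C8 drops to a single bond, and C1-C9 drops to a single bond as well. The product is a bicycle, a four-membered ketone ring fused to a five-membered ether ring. The two rings share the bond C1-C9. In the product, C4, C1 and C9 each bear four different groups, and the drawing fixes the configuration at all three.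

The class is one in which two molecules become one; a reaction energy here is the product side's energy less the reactant side's, taken between the separate, relaxed molecules of the two sides; a single level serves throughout, B3LYP-D3(BJ)/def2-SVP in the gas phase, for geometries and harmonic frequencies too. In electronic energy the reaction energy is -28.8 kcal/mol, with zero-point energy -24.8 kcal/mol: this step's correction comes to +4.0 kcal/mol. Every vibration keeps some energy even at absolute zero, its zero-point energy; where two molecules join, part of their translation and rotation turns into new vibrations, which add to the product side's zero-point energy. For the 22,029 computed steps of whatever class in which two molecules become one, the largest with 28 non-hydrogen atoms, the median correction is +4.5 kcal/mol, four in five from +3.4 kcal/mol to +5.6 kcal/mol; a step of an unknown class can go by this: add 4.5 kcal/mol to its electronic reaction energy, give or take 1.1 kcal/mol. That count is mostly of cycloadditions, though, and a whole class of any kind can lie outside its margin. +4.1 kcal/mol is the median correction of 85 counted steps of this one class; four in five of them lie from +3.5 kcal/mol to +5.0 kcal/mol; this step lies inside that range. To estimate the reaction energy with zero-point energy of a further step of this class, add 4.1 kcal/mol to its electronic reaction energy and allow 0.9 kcal/mol (how far that range reaches from its median); a margin here is on the correction alone, not on the reaction energy's own accuracy. For this step the coarser estimate is -24.3 kcal/mol, the computed value -24.8 kcal/mol: 0.5 kcal/mol away, inside the coarser rule's margin of 1.1 kcal/mol. By the class's median, -28.8 kcal/mol plus 4.1 kcal/mol, the estimate for this step is -24.7 kcal/mol: a gap of 0.1 kcal/mol to the computed -24.8 kcal/mol, inside the class's margin of 0.9 kcal/mol; the nearer estimate is the class's.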